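A forecaster working from the drawing alone has the two structures, the bonds that change, the level and the medium, and none of the computed numbers. The step as drawn is `C=[C:3]1[CH2:5][CH:2]1[C:1](=O)C(=O)O>>C=[C:3]=[CH:2][CH2:5][C:1](=O)C(=O)O`. In the reactant, C2, C3 and C5 form a three-membered ring. C3 carries an exocyclic methylene group through a double bond, C5 is a ring methylene, and C2 bears C1, a ketone carbon joined in turn to the carbon of a carboxylic acid. In the product the ring is gone. C1 now stands on C5, C5 remains joined to C2, and C2 and C3 end up in an allene with the methylene carbon. One bond forms, C5-C1, and two break, C2-C1 and C5-C3, while C2-C3 rises to a double bond.

To the forecaster the step was a shift of the acyl carbon across the ring, coupled to the opening of that ring. The forecaster thought that the carbonyl on C1 would let the migrating carbon bridge C2 and C5 through a partially bonded arrangement. The old bond would then need no complete cleavage before the new one formed. The exocyclic methylene on C3 was thought to allow C5-C3 to break in concert. The forecaster pictured the electrons of that bond flowing into the new C2-C3 double bond. The forecaster judged the step exothermic through the opening of the ring, and that should pull the transition state toward the reactant side. The forecaster concluded that the reorganisation of three bonds would keep it central. The forecaster expected both C2-C1 and C5-C1 to be long at the transition state because the migrating carbon would have to stretch its old and its new bond at once. The breaking bond should be slightly the shorter of the two. It reasoned that the barrier should be that of a thermal acyl shift assisted by the opening of the ring.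

The energies come first. What follows is electronic energy at ωB97M-V/def2-TZVP on geometries from B3LYP-D3(BJ)/def2-SVP in the gas phase wherever nothing else is named, with each barrier counted from the minimum at the reactant end of the path. The climb from the ring compound comes out as a barrier of 63.0 kcal/mol in electronic energy above the minimum at the reactant end of the path at ωB97M-V/def2-TZVP//B3LYP-D3(BJ)/def2-SVP in the gas phase. The blind forecast of 37.0 kcal/mol for the barrier in electronic energy above the minimum at the reactant end of the path at ωB97M-V/def2-TZVP//B3LYP-D3(BJ)/def2-SVP in the gas phase came out 26.0 kcal/mol too low. The rearrangement as a whole has a reaction energy of -3.4 kcal/mol in electronic energy between the minima at the two ends of the path at ωB97M-V/def2-TZVP//B3LYP-D3(BJ)/def2-SVP in the gas phase.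

The geometry of the saddle point comes next, with the old bond to the acyl carbon as the starting place. The ring compound has C2-C1 measuring 1.49 Å at the reactant end of the path. Then comes C2-C1 measuring 2.09 Å at the transition state. The forecast of 2.10 Å for C2-C1 came out 0.01 Å too long, which counts as a hit. The new bond to the acyl carbon appears in the optimised structure as C5-C1 measuring 1.54 Å. The forecast of 2.25 Å for C5-C1 came out 0.71 Å too long. The product has C5-C1 measuring 1.52 Å at the product end of the path. The ring bond that opens enters with C5-C3 measuring 1.45 Å at the reactant end of the path, and then comes C5-C3 measuring 1.71 Å at the transition state. The structure is a saddle point with a single imaginary frequency of 225i cm-1. Of the stretching of the three forming and breaking bonds in the imaginary mode, C5-C3 makes up 84%. Of the stretching of the three forming and breaking bonds in the imaginary mode, C2-C1 makes up 12%.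

How far each bond has travelled is a question of electronic structure. Here the charges are IAO charges and the bond orders are of Wiberg's kind, in the IAO basis, at B3LYP-D3(BJ)/def2-SVP. The optimised structure carries a C5-C1 bond order of 0.88 at the transition state, a C2-C1 bond order of 0.26 and a C5-C3 bond order of 0.61. The bond between C2 and C3 stands at a C2-C3 bond order of 1.42. The acyl carbon C1 carries 0.33 e on C1 at the reactant end of the path, and then 0.33 e on C1 at the transition state. Its old partner C2 carries -0.19 e on C2 at the reactant end of the path, and then -0.24 e on C2 at the transition state. On the scale of bond order, C5-C1 has covered 91% of the way to its product bond order, and C2-C1 has covered 76% of the way to its product bond order. For the ring bond, C5-C3 has covered 42% of the way to its product bond order. In sequence, along the path C2-C1 changes before C5-C3. Across the step, on average the three forming and breaking bonds stand at 70% of their change in bond order at the transition state. The blind forecast that the transition state would be central does not hold: the saddle point is late.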